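In `C[CH:5]=[N+:1]=[N-:2].C[C:4](C)=[CH:8]C1CCC1>>C[C@H:5]1[N:1]=[N:2][C:4](C)(C)[C@H:8]1C1CCC1`, the reacting carbon C5 of the diazo compound carries one methyl group and one hydrogen, and it is bonded to N1, which in turn is bonded to the terminal nitrogen N2. The alkene has two methyl groups on C4, while C8 bears one hydrogen and a cyclobutane ring, a carbocycle of four atoms. The step drawn here, read from left to right, is a 1,3-dipolar cycloaddition of a diazo compound to an alkene. Two bonds form, C5-C8 and N2-C4, and they join the two molecules into `C[C@H:5]1[N:1]=[N:2][C:4](C)(C)[C@H:8]1C1CCC1`, whose new ring of five atoms holds C5, N1, N2, C4 and C8. C8-C4 drops to a single bond, and so does C5-N1. In the product C4 carries both methyl groups, and C5 and C8 each keep one hydrogen and their substituent.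

At the saddle point the reacting atoms form a ring of five atoms. That saddle point and the minima on both sides were optimised at B3LYP-D3(BJ)/def2-SVP, and every other level here is a single point on those geometries. Two questions stand open. How high is this saddle point at each level, and what does going from the level of the optimisation to another one do to the number? The discussion concerns this one saddle point and these levels alone. The setting, unless another is named: electronic energy, B3LYP-D3(BJ)/def2-SVP, the gas phase, with a barrier measured from the separated molecules.

Take the shifts in turn, one functional after another. For the first level, which shares its basis set with the level of the optimisation, in electronic energy in the gas phase, the change from B3LYP-D3(BJ)/def2-SVP to B3LYP/def2-SVP//B3LYP-D3(BJ)/def2-SVP raises the barrier, counted from the separated molecules, by 10.2 kcal/mol. In the same basis set with a different functional, in electronic energy in the gas phase, the change from B3LYP-D3(BJ)/def2-SVP to PBE0-D3(BJ)/def2-SVP//B3LYP-D3(BJ)/def2-SVP moves the barrier, counted from the separated molecules, by 0.0 kcal/mol: the two values count as about the same. The last case changes functional and basis set at once, and here in electronic energy in the gas phase, the change from B3LYP-D3(BJ)/def2-SVP to ωB97X-D/def2-TZVP//B3LYP-D3(BJ)/def2-SVP raises the barrier, counted from the separated molecules, by 5.7 kcal/mol.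

Now the heights themselves. Keeping the structures of the saddle point and of the minima on both sides as B3LYP-D3(BJ)/def2-SVP gave them, the barrier in electronic energy above the separated molecules in the gas phase is 13.3 kcal/mol at B3LYP-D3(BJ)/def2-SVP, 23.5 kcal/mol at B3LYP/def2-SVP, 12.3 kcal/mol at B3LYP-D3(BJ)/6-31G(d), 13.3 kcal/mol at PBE0-D3(BJ)/def2-SVP and 19.0 kcal/mol at ωB97X-D/def2-TZVP.

The two ends of the step remain, taken in the same order of levels. The level of the optimisation yields a -34.6 kcal/mol reaction energy between the separate, relaxed molecules of the two sides, in electronic energy at B3LYP-D3(BJ)/def2-SVP in the gas phase. Next stands a -24.3 kcal/mol reaction energy between the separate, relaxed molecules of the two sides, in electronic energy at B3LYP/def2-SVP//B3LYP-D3(BJ)/def2-SVP in the gas phase, and then comes a -37.8 kcal/mol reaction energy between the separate, relaxed molecules of the two sides, in electronic energy at B3LYP-D3(BJ)/6-31G(d)//B3LYP-D3(BJ)/def2-SVP in the gas phase. The fourth level yields a -42.2 kcal/mol reaction energy between the separate, relaxed molecules of the two sides, in electronic energy at PBE0-D3(BJ)/def2-SVP//B3LYP-D3(BJ)/def2-SVP in the gas phase. The series closes with a -39.1 kcal/mol reaction energy between the separate, relaxed molecules of the two sides, in electronic energy at ωB97X-D/def2-TZVP//B3LYP-D3(BJ)/def2-SVP in the gas phase.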